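`C[CH:3]=[N+:7]=[N-:4].COC[C:6](C)=[CH2:9]`

The diazo carbon C3 carries a methyl group and one hydrogen, and it is bonded to the central nitrogen N7, which bears the formal positive charge; the terminal nitrogen N4 bears the formal negative charge. In the alkene, C9 is a methylene end with two hydrogens and no other substituent, while C6 carries a methyl group and a methoxymethyl group. The oxygen of the methoxymethyl group stands one carbon away from C6. The reaction as drawn is `C[CH:3]=[N+:7]=[N-:4].COC[C:6](C)=[CH2:9]>>COC[C@@:6]1(C)[N:4]=[N:7][C@H:3](C)[CH2:9]1`. As drawn, from left to right, this step is a 1,3-dipolar cycloaddition of a diazo compound to an alkene. Two bonds form, C3-C9 and N4-C6, and each joins an end of the diazo unit to an end of the alkene. The new ring holds five atoms, in the sequence C3, N7, N4, C6, C9, and it carries the methyl group on C3 and both substituents of C6. The carbon-carbon double bond C9-C6 drops to a single bond, and C3-N7 drops to a single bond as well. N7 and N4 stay joined, drawn with a double bond in the ring. In the ring, C3 and C6 each bear four different substituents.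

For the path that runs from these partners to the ring, what follows is electronic energy at B3LYP-D3(BJ)/def2-SVP in the gas phase, with each barrier counted from the complex of the two partners, wherever nothing else is named. For the bonds, the bond orders are of Wiberg's kind, in the IAO basis. What do C3-C9 and N4-C6 measure, and where does the energy stand, on the climb? 26% of the way along the stretch of the path in which the bonds change, the electronic energy at B3LYP-D3(BJ)/def2-SVP in the gas phase lies 14.1 kcal/mol above the complex of the two partners; C3-C9 measures 2.37 Å (bond order 0.21), N4-C6 measures 2.42 Å (0.16). Where does the transition state lie? The transition state lies at 36% of the stretch of the path in which the bonds change. How far have the forming bonds come there? At the transition state the two forming bonds stand, on average, at 31% of their change in bond order; under 40% counts as early and over 60% as late, so it is early; the per cent of the stretch measures something else, the place on the way. Along the path the bonds change in one stage. How high is the barrier? The calculation gives a 15.3 kcal/mol barrier in electronic energy above the complex of the two partners at B3LYP-D3(BJ)/def2-SVP in the gas phase. Beside it stands a 17.6 kcal/mol barrier in electronic energy above the complex of the two partners at ωB97M-V/def2-TZVP//B3LYP-D3(BJ)/def2-SVP in the gas phase. What do C3-C9 and N4-C6 measure at the close of the stretch in which the bonds change? 99% of the way along the stretch of the path in which the bonds change, the electronic energy at B3LYP-D3(BJ)/def2-SVP in the gas phase lies 23.6 kcal/mol below the complex of the two partners; C3-C9 measures 1.57 Å (bond order 0.97), N4-C6 measures 1.67 Å (0.86). The path goes on beyond the point at 99% of that stretch: the energy there is still 6.7 kcal/mol above the minimum at the product end of the path. For the whole step, the calculation finds a -30.3 kcal/mol reaction energy in electronic energy between the minima at the two ends of the path at B3LYP-D3(BJ)/def2-SVP in the gas phase. This step's reaction energy is better taken from ωB97M-V/def2-TZVP, which on the same geometries gives -37.5 kcal/mol.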